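Start with the ring of atoms in which the bonds change, here in the reaction `Cl[C:1](=[CH2:4])[CH:9]=[O:8].C1C[CH:2]=[CH:6]1>>Cl[C:1]1=[CH:9][O:8][C@@H:2]2CC[C@@H:6]2[CH2:4]1`. At the saddle point six atoms make that ring, C4, C1, C9 and O8 from the unsaturated aldehyde and C2 and C6 from the cyclobutene, and the transition state is exo. The aldehyde partner carries a chain of four atoms, O8, C9, C1 and C4, with a double bond at each end and a single bond in the middle, and a chemist reads that chain as a diene with oxygen at one terminus. Its two ends are O8 and C4, the oxygen and the methylene end. The cyclobutene offers one double bond, C2-C6, and its two carbons are alike as drawn, each with one hydrogen and one ring methylene neighbour. Joining the two ends of the chain to those two carbons closes a new ring, so this reads as a hetero-Diels-Alder reaction. Two bonds form: C4-C6 joins the methylene end to one alkene carbon, and O8-C2 joins the oxygen to the other. C4-C1 drops to a single bond, C9-O8 drops to a single bond, C6-C2 drops to a single bond, and C1-C9 rises to a double bond. Count the double bonds: three on the left of the arrow, one on the right, and two new single bonds in their place. The chlorine stays on C1, and no bond to it changes. The aldehyde is gone, and an enol ether stands in its place, with O8 as the ring oxygen and the chlorine on the alkene carbon C1. As drawn, the product has a six-membered ring holding O8, fused at C2 and C6 to the four-membered ring that came from the cyclobutene. C4 stays a methylene, now between C1 and C6. How high is the saddle point that links these structures?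

Each number in a solvent rests on single points at the gas-phase geometries, in electronic energy at B3LYP-D3(BJ)/def2-SVP, and is set against the gas phase; the barrier is counted from the complex of the two partners; up to 0.5 kcal/mol counts as about the same. The calculation gives the step a barrier of 19.6 kcal/mol in the gas phase. In acetonitrile the conductor-like model lowers the barrier by 0.7 kcal/mol and SMD lowers it by 0.8 kcal/mol. In toluene the conductor-like model lowers the barrier by 0.3 kcal/mol and SMD lowers it by 0.4 kcal/mol: both count as about the same as in the gas phase. Between the two solvents in the conductor-like model the barrier differs by 0.4 kcal/mol, which counts as about the same. By charge is meant the IAO charge. The labelled atoms are C1, C2, C4, C6, O8 and C9 of the reaction as drawn: at them C4-C6 and O8-C2 form, C1-C9 rises to a double bond, and C4-C1, C9-O8 and C6-C2 each drop to a single bond. The labelled atoms bear 0.15 e less charge, whatever its sign, at the transition state than at the reactant end of the path. Of every 100 steps computed alike whose labelled atoms bear over 0.10 e less charge, signs aside, at the transition state, acetonitrile in the conductor-like model lowers the barrier in 31, leaves it about the same in 36 and raises it in 33: this step is one of the 31 with the lower barrier; in SMD acetonitrile lowers this step's barrier.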